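`O=[N+]([O-])c1cc[c:9]([N+:6]#[C-:7])cc1`

Notes to self, one molecule on its own this time. Ring carbon C9 carries the isocyano group, attached through its nitrogen, N6, with C7 as the outer carbon of the group. C7 has no other neighbour. The two ring carbons bonded to C9 each carry a hydrogen, and the ring carbon para to C9 carries the nitro group, so the substituent at the far side of the ring is three bonds along from C9 in either direction. The reaction as drawn: `O=[N+]([O-])c1cc[c:9]([N+:6]#[C-:7])cc1>>O=[N+]([O-])c1cc[c:9]([C:7]#[N:6])cc1`. The step drawn here, read from left to right, is a rearrangement of an isocyanide to a nitrile.

Starting with the reactant, `[C-:7]#[N+:6][c:9]1ccc([N+](=O)[O-])cc1`: the ring has six carbons and four hydrogens. The formal charges come in two pairs, plus on N6 and minus on C7, then plus on the nitro nitrogen and minus on one of its oxygens, with the other oxygen double-bonded. The molecule as a whole is neutral. Both sides of the arrow hold the same atoms, seven carbons, two nitrogens, two oxygens and four hydrogens, and there is one molecule on each side, with no partner or reagent drawn.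

Two bonds are on the list of changes. C9-N6 breaks and C9-C7 forms, in the same step. N6 and C7 remain bonded to each other, and that link is drawn as a triple bond on both sides. The nitro group, the ring bonds and the four ring hydrogens are drawn identically on both sides. New in the product, `[N:6]#[C:7][c:9]1ccc([N+](=O)[O-])cc1`, is the cyano group: C9 now bears C7, N6 is the outer atom, and neither of these two atoms has a formal charge.

Counted from the reactant at its lowest located minimum; in this class one molecule passes through the saddle point; all at B3LYP-D3(BJ)/def2-SVP, geometries and harmonic frequencies too, as an ideal gas at 298.15 K and 1 atm. From electronic to Gibbs free energy a barrier adds three changes: zero-point energy, thermal enthalpy, and entropy times minus the temperature. In electronic energy 42.6 kcal/mol, in free energy 40.8 kcal/mol: this reaction's correction comes to -1.8 kcal/mol. The entropy term alone comes to -0.1 kcal/mol: a single molecule keeps its translation and nearly all its rotation on the way to the saddle point. In the 192 reactions counted for this class the median correction is -1.5 kcal/mol, four in five from -1.9 kcal/mol to -1.3 kcal/mol; here it lies inside that range. A margin of 0.4 kcal/mol around the electronic barrier less 1.5 kcal/mol took in at least four in five of these reactions: keep it for a further reaction. What the median correction gives here, 41.1 kcal/mol, misses the computed 40.8 kcal/mol by 0.3 kcal/mol: inside the margin.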